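`C1COC([CH2:5][OH:1])O1.C1CC1[N:6]=[CH2:9]>>C1COC([CH:5]=[O:1])O1.C1CC1[NH:6][CH3:9]`

`FC(F)[CH2:5][OH:1].C1CC1[N:6]=[CH2:9]>>FC(F)[CH:5]=[O:1].C1CC1[NH:6][CH3:9]`

The pair shown is made of two reactions of a single class: from left to right as drawn, an uncatalysed transfer of two hydrogens from an alcohol to an imine each time.

The 1,3-dioxolan-2-yl member and the difluoromethyl member share their nitrogen partner: on the left-hand side of each stands the same imine, with a cyclopropyl ring on N6 and a methylene end at C9, and on the right-hand side of each stands the same secondary amine, with a methyl carbon at C9. Beside the imine, each left-hand side holds a primary alcohol, in which C5 carries O1 and H5, and O1 carries H1. Beside the amine, each right-hand side holds an aldehyde, with C5 doubly bonded to O1. The bond changes are common to both members. H5-C9 and H1-N6 are new on the right-hand side, while H5-C5 and O1-H1 are gone. C5-O1 rises to a double bond, and C9-N6 drops to a single bond. The one group that is changed stands on C5. In the 1,3-dioxolan-2-yl member it is a five-membered ring with two oxygens, joined to C5 through the ring carbon between them. In the difluoromethyl member it is a carbon bearing two fluorines and a hydrogen. On both sides of each reaction, the group sits on C5, an atom whose bonds change.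

Lower means further towards the negative; at 1.0 kcal/mol or less apart, two reaction energies are too close to call; structures are not part of the comparison: reactants and products are those optimised at B3LYP-D3(BJ)/def2-SVP for both levels; gas phase and electronic energy are common to the four reaction energies; right-hand side less left-hand side, taken between the separate, relaxed molecules of the two sides: that is either member's reaction energy.

Taken at B3LYP/def2-SVP, the reaction energy is -0.6 kcal/mol in the 1,3-dioxolan-2-yl member's case and 0.8 kcal/mol in the difluoromethyl member's; the 1,3-dioxolan-2-yl member's reaction energy is the lower of the two, by 1.4 kcal/mol.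

The 1,3-dioxolan-2-yl member's reaction energy at B3LYP-D3(BJ)/def2-SVP amounts to -0.6 kcal/mol, the difluoromethyl member's to 0.6 kcal/mol; the two differ by 1.2 kcal/mol, with the 1,3-dioxolan-2-yl member the lower.

Run the difluoromethyl member's reaction forwards and the 1,3-dioxolan-2-yl member's backwards, on paper: the energy of that exchange is the difluoromethyl member's reaction energy less the 1,3-dioxolan-2-yl member's.

The shifts from B3LYP/def2-SVP to B3LYP-D3(BJ)/def2-SVP are 0.0 kcal/mol (the 1,3-dioxolan-2-yl member) and -0.2 kcal/mol (the difluoromethyl member); the difference between the two changes by 0.2 kcal/mol, from +1.4 kcal/mol to +1.2 kcal/mol.

For 166 pairs from 154 reactions of the class, signs aside, the median is 0.5 kcal/mol for a reaction energy's shift and 0.2 kcal/mol for a difference's change, and 0.6 kcal/mol bounds the change in eight pairs out of ten; a lower member can be named at B3LYP/def2-SVP in 115 pairs: at B3LYP-D3(BJ)/def2-SVP the same member is lower in 107, the other in none, and the call is too close in 8; that count includes this pair.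

If the pair is a new one of this class, carry the difference at B3LYP/def2-SVP over unchanged; eight times out of ten the difference at B3LYP-D3(BJ)/def2-SVP lies within 0.6 kcal/mol of that; of the 115 ranked pairs the ranking survives in 107; the 0.2 kcal/mol of a difference compares with 0.5 kcal/mol for a reaction energy on its own: at least double; what is measured is the change of level, not the error of either level.

Carried over unchanged, this pair's difference would be off by 0.2 kcal/mol, within the 0.6 kcal/mol allowed; and the 1,3-dioxolan-2-yl member keeps the lower reaction energy from B3LYP/def2-SVP to B3LYP-D3(BJ)/def2-SVP.

How often such an estimate holds was counted on some computed cases of the class; for further cases it may hold less often.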